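The bonds to be made and broken in this case are read from the reaction as drawn, `C[C:2](=[O:7])[N:5](C)[CH:9](N)[OH:8]>>C[CH:2]([OH:7])[N:5](C)[C:9](N)=[O:8]`. This step is classed by the bonds that change in it: a carbon-hydrogen bond forms, a hydrogen-oxygen bond forms, a carbon-hydrogen bond breaks, a hydrogen-oxygen bond breaks, a carbon-oxygen single bond becomes a double bond and a carbon-oxygen double bond becomes a single bond; the other members are steps that start from one molecule, taken from two public data sets and computed anew, that share this pattern. The class takes in which changing bonds share an atom and leaves out all else in a structure; in size the members go up to 10 non-hydrogen atoms.

C2-H9 and O7-H8 have to be made, and C9-H9 and O8-H8 have to be broken. The reactant is a single open-chain molecule, an amide whose nitrogen N5 carries a methyl group and the carbon C9. C2 is the amide carbon: it bears a methyl group, the double bond to O7, and N5. C9 is a saturated carbon with four different neighbours: N5, an amino group, the hydroxyl oxygen O8 and H9. H8 stands on O8. Both hydrogens that change partner thus start at the C9 end of the molecule, and their new partners, C2 and O7, make up the carbonyl group on the other side of N5. C2-O7 drops to a single bond, and C9-O8 rises to a double bond. New in the product are a hydroxyl group on C2, which now bears the former H9, O7, the methyl group and N5, and a urea carbonyl at C9, which bears O8, the amino group and N5. At the saddle point six of the seven named atoms form a ring, and the other labelled atom lies outside it.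

Both barriers count from the minimum at the reactant end of the path, at B3LYP-D3(BJ)/def2-SVP in the gas phase, with geometries and harmonic frequencies of that level; in this class one molecule passes through the saddle point. A barrier with zero-point energy is the electronic barrier plus the change in the energy that vibrations retain at absolute zero. With zero-point energy the barrier of this step reads 53.8 kcal/mol, in electronic energy 58.0 kcal/mol: they differ by the correction, -4.2 kcal/mol. Counted over 76 of the class's steps, the correction has a median of -4.2 kcal/mol; the middle four fifths reach from -5.1 kcal/mol to -3.3 kcal/mol; the step told here lies inside that range. The rule to carry over: electronic barrier less 4.2 kcal/mol gives the barrier with zero-point energy, within 0.9 kcal/mol for at least four in five counted steps. Applied here the rule yields 53.8 kcal/mol, the calculation 53.8 kcal/mol; that leaves 0.0 kcal/mol, which is inside the margin.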